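The forecaster could see the structures, the bonds that change, the level and the medium; it could see no number of the calculation.

The step as drawn is `CC[C:7](=O)[N:9](C)/[CH:6]=[N:5]/c1cccc([N+](=O)[O-])c1>>CC[C:7](=O)[N:5](c1cccc([N+](=O)[O-])c1)/[CH:6]=[N:9]/C`. The step drawn here, read from left to right, is a 1,3-shift of an acyl group between the two nitrogens of an amidine.

What do the structures show? In the reactant the acyl carbon C7 of the propanoyl group is bonded to N9, which also bears the methyl group, while C6 is double-bonded to N5, which bears the nitrophenyl ring. In the product C7 is bonded to N5, and C6 is double-bonded to N9. Read off the drawing, C7-N5 forms and C7-N9 breaks, N9-C6 rises to a double bond and C6-N5 drops to a single bond. Nothing enters and nothing leaves.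

How hard should the crossing be? The forecaster pictured an acyl transfer inside a cyclic arrangement of C7, N9, C6 and N5. It argued that C7 would have to pass through an ionized geometry with weak bonds to both nitrogens. It reasoned that this alone would make the crossing costly. The forecaster thought that the nitrophenyl ring would draw electron density from N5 and leave it a poor nucleophile for C7. It assumed that N9 with its methyl group would hold the acyl group comfortably. The forecaster concluded that these substituents would make the barrier harder still.

Where should the transition state lie, and how long should its partial bonds be? The forecaster reasoned that moving the acyl group onto the aryl nitrogen would be somewhat uphill. It concluded that the transition state would be late. The forecaster expected two partial bonds of similar length, since both nitrogens belonged to the same amidine. It expected C7-N5 to be slightly the shorter of the two.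

How high is the barrier in the calculation? The level is M06-2X/def2-TZVP//B3LYP-D3(BJ)/def2-SVP in the gas phase, the energies are given in electronic energy with zero-point energy and a barrier is counted from the minimum at the reactant end of the path, unless something else is named. The calculation gives a 36.8 kcal/mol barrier above the minimum at the reactant end of the path, in electronic energy with zero-point energy at M06-2X/def2-TZVP//B3LYP-D3(BJ)/def2-SVP in the gas phase. The blind forecast of 31.0 kcal/mol for the barrier in electronic energy with zero-point energy above the minimum at the reactant end of the path at M06-2X/def2-TZVP//B3LYP-D3(BJ)/def2-SVP in the gas phase turned out 5.8 kcal/mol too low.

How do the two ends of the path compare in energy? The step carries a 7.3 kcal/mol reaction energy between the minima at the two ends of the path, in electronic energy with zero-point energy at M06-2X/def2-TZVP//B3LYP-D3(BJ)/def2-SVP in the gas phase.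

What length does the new bond have at the top of the path? Seen from the product side, the optimised structure has a C7-N5 distance of 1.43 Å at the product end of the path. The transition state itself has a C7-N5 distance of 1.78 Å at the transition state. The forecast of 1.93 Å for C7-N5 turned out 0.15 Å too long, which counts as a hit.

And the bond that breaks? The structure on the reactant side has a C7-N9 distance of 1.42 Å at the reactant end of the path. The optimised geometry of the transition state shows a C7-N9 distance of 1.80 Å at the transition state. The forecast of 1.97 Å for C7-N9 turned out 0.17 Å too long. C7-N5 at the transition state, 1.78 Å, and C7-N9, 1.80 Å, are about the same.

Which motion carries the atoms over the top? The transition state has a single imaginary frequency of 301i cm-1. Of the stretching of the two forming and breaking bonds in the imaginary mode, C7-N5 makes up 37%, and of the stretching of the two forming and breaking bonds in the imaginary mode, C7-N9 makes up 63%.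

One last question needs a measure of bonding. The bond orders are of Wiberg's kind, in the IAO basis and the charges are IAO charges, at B3LYP-D3(BJ)/def2-SVP. How far have the bonds come at the transition state? The two bonds to C7 stand at C7-N5 with a bond order of 0.53 at the transition state and C7-N9 with a bond order of 0.51. Inside the amidine backbone the calculation has N9-C6 with a bond order of 1.54 and C6-N5 with a bond order of 1.36. C7-N5 has covered 50% of the way to its product bond order, and C7-N9 has covered 53% of the way to its product bond order. The two forming and breaking bonds have made 51% of their change in bond order on average. The step has a synchronicity of 0.97 at the transition state. The blind forecast that the transition state would be late does not hold: the saddle point is central.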